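`C[C@@H:9]1[CH:6]=[C:2](c2cccnc2)[O:1]1`

Start with the groups. C9 carries a methyl group and a hydrogen, C2 carries a pyridine ring, C6 between them carries one hydrogen, and O1 links C2 back to C9. The reactant holds a four-membered ring of three carbons and one oxygen. Here is the step as drawn: `C[C@@H:9]1[CH:6]=[C:2](c2cccnc2)[O:1]1>>C/[CH:9]=[CH:6]/[C:2](c1cccnc1)=[O:1]`. The step drawn here, read from left to right, is a four-electron ring opening of a 2H-oxete.

What changes? Compare the two sides. O1-C9 breaks, so the ring opens. O1-C2 rises to a double bond, C6-C9 rises to a double bond, and C2-C6 drops to a single bond. So what is still open for you? How high is the saddle point between the two sides? What becomes of that figure as you move from one kind of energy to the next? From which point do you start the count? And where does the step end up?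

Take the height now. Energies are given in electronic energy at ωB97M-V/def2-TZVP//B3LYP-D3(BJ)/def2-SVP in the gas phase, unless something else is named, and a barrier is counted from the reactant at its lowest located minimum. On that footing, the calculation gives a barrier in electronic energy above the reactant at its lowest located minimum at ωB97M-V/def2-TZVP//B3LYP-D3(BJ)/def2-SVP in the gas phase that comes to 25.2 kcal/mol. What about zero-point energy? Next in line you meet a barrier in electronic energy with zero-point energy above the reactant at its lowest located minimum at ωB97M-V/def2-TZVP//B3LYP-D3(BJ)/def2-SVP in the gas phase that comes to 23.3 kcal/mol. And enthalpy? Here you have a barrier in enthalpy above the reactant at its lowest located minimum at ωB97M-V/def2-TZVP//B3LYP-D3(BJ)/def2-SVP in the gas phase that comes to 23.5 kcal/mol. What about free energy? Its computed value is a barrier in free energy (harmonic, 1 atm) above the reactant at its lowest located minimum at ωB97M-V/def2-TZVP//B3LYP-D3(BJ)/def2-SVP in the gas phase that comes to 22.8 kcal/mol. How do the low modes enter? Treated after Grimme, they give a barrier in free energy (low modes after Grimme, 1 atm) above the reactant at its lowest located minimum at ωB97M-V/def2-TZVP//B3LYP-D3(BJ)/def2-SVP in the gas phase that comes to 23.0 kcal/mol.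

The standard state comes next. A standard state names the reference at which a free energy is quoted: for a dissolved species, a fixed concentration. Set that reference, and the harmonic treatment gives a barrier in free energy (harmonic, 1 M) above the reactant at its lowest located minimum at ωB97M-V/def2-TZVP//B3LYP-D3(BJ)/def2-SVP in the gas phase that comes to 22.8 kcal/mol. The treatment after Grimme gives a barrier in free energy (low modes after Grimme, 1 M) above the reactant at its lowest located minimum at ωB97M-V/def2-TZVP//B3LYP-D3(BJ)/def2-SVP in the gas phase that comes to 23.0 kcal/mol.

From where do you count? The step has one reactant molecule. The path's own reactant end offers a starting point too, and from there the calculation has a barrier in electronic energy above the minimum at the reactant end of the path at ωB97M-V/def2-TZVP//B3LYP-D3(BJ)/def2-SVP in the gas phase that comes to 25.2 kcal/mol.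

Where does the step lead? The ring opening has a reaction energy in electronic energy between the minima at the two ends of the path at ωB97M-V/def2-TZVP//B3LYP-D3(BJ)/def2-SVP in the gas phase that comes to -22.9 kcal/mol. The calculation also has a reaction energy in electronic energy between the minima at the two ends of the path at B3LYP-D3(BJ)/def2-SVP in the gas phase that comes to -26.5 kcal/mol.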